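`O=[S:1]1(=O)[CH2:8][CH:6]=[CH:7][C:3](c2ccc(C(F)(F)F)cc2)=[CH:10][CH2:4]1`

Sulfur S1 bears two oxygens and stands between two methylene carbons, C8 and C4, and each of these has an alkene carbon as its other neighbour, C6 beside C8 and C10 beside C4, in the reaction as drawn: `O=[S:1]1(=O)[CH2:8][CH:6]=[CH:7][C:3](c2ccc(C(F)(F)F)cc2)=[CH:10][CH2:4]1>>O=[S:1]=O.FC(F)(F)c1ccc(/[C:3](=[CH:7]/[CH:6]=[CH2:8])[CH:10]=[CH2:4])cc1`. The step drawn here, read from left to right, is a cheletropic loss of sulfur dioxide from a 2,7-dihydrothiepine 1,1-dioxide to a hexa-1,3,5-triene whose middle double bond is cis along the chain.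

The reactant is a neutral seven-membered ring of one sulfur and six carbons. From the sulfur the ring runs through C8, C6, C7, C3, C10 and C4, with double bonds at C6-C7 and C3-C10. C3 carries the ring's one substituent, a phenyl ring with a trifluoromethyl group para to the point of attachment. C6, C7 and C10 each carry one hydrogen, and C8 and C4 each carry two. The product side holds two separate neutral molecules. One is sulfur dioxide, `O=[S:1]=O`, with S1 bonded to its two oxygens alone. The other is the open triene `[CH2:8]=[CH:6]/[CH:7]=[C:3](\[CH:10]=[CH2:4])c1ccc(C(F)(F)F)cc1`, whose chain ends are the methylene carbons C8 and C4. Two bonds break, C8-S1 and C4-S1. No pair of atoms that is unbonded in the reactant is bonded on the product side. Within the carbon chain, C8-C6 rises to a double bond, C7-C3 rises to a double bond and C10-C4 rises to a double bond. C6-C7 drops to a single bond and C3-C10 drops to a single bond.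

The comparison is of electronic energies in the gas phase; by reaction energy is meant the difference between the separate, relaxed molecules of the two sides; only the level of the energy changes: the geometries are those of B3LYP-D3(BJ)/def2-SVP. At B3LYP-D3(BJ)/def2-SVP this step's reaction energy is 13.2 kcal/mol; at ωB97M-V/def2-TZVP it is 21.2 kcal/mol, a shift of +8.0 kcal/mol. In this class, with 137 steps counted, the same change of level shifts the reaction energy by +7.2 kcal/mol in the median, by +5.3 kcal/mol to +8.6 kcal/mol in eight of ten; among those counted, this step lies inside that span. As to a further step of the class, the reaction energy at ωB97M-V/def2-TZVP is estimated as the one at B3LYP-D3(BJ)/def2-SVP plus 7.2 kcal/mol, allowing 1.9 kcal/mol, as far as that span reaches from the median; such a margin covers the move from one level to the other and says nothing of the error left at the second. Applied to this step, the rule turns 13.2 kcal/mol into 20.4 kcal/mol (plus 7.2 kcal/mol); the calculation at ωB97M-V/def2-TZVP has 21.2 kcal/mol, 0.8 kcal/mol away, inside the margin.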